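Question: for the step `CO[C:7]1=[C:6](C(C)(C)C)[CH2:4][O:2][C:1](=O)[CH2:9]1>>CO[C:7]([C:6](C(C)(C)C)=[CH2:4])=[CH2:9].O=[C:1]=[O:2]`, which bonds change, and how high is the barrier?

Answer: The methoxy group sits on C7 and the tert-butyl group on its neighbour C6, and these two carbons share the one carbon-carbon double bond of the ring. Next to C7 stands C9, a methylene carbon joined to the carbonyl carbon C1. Next to C6 stands C4, a methylene carbon joined to the ring oxygen O2. C1 and O2 are bonded to each other, and C1 also bears the carbonyl oxygen outside the ring. The reactant `CO[C:7]1=[C:6](C(C)(C)C)[CH2:4][O:2][C:1](=O)[CH2:9]1` is therefore a six-membered lactone, with a ring that runs C1, O2, C4, C6, C7, C9 and closes back on C1.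

Two molecules stand on the right of the arrow. One is carbon dioxide, `O=[C:1]=[O:2]`, which holds C1, O2 and the carbonyl oxygen. The other is the diene `[CH2:9]=[C:7](OC)[C:6](=[CH2:4])C(C)(C)C`, which holds the chain C4, C6, C7, C9, with the methoxy group on C7 and the tert-butyl group on C6.

Comparing the two sides gives the bond changes. Two bonds must break to part these fragments: C9-C1 breaks and C4-O2 breaks. No bond forms between atoms that were apart in the reactant. The other four ring bonds change their order. C9-C7 rises to a double bond, C6-C4 rises to a double bond, O2-C1 rises to a double bond, and C7-C6 drops to a single bond. Every one of the six ring bonds therefore changes in this step, while the methoxy and tert-butyl groups stay attached as they were.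

That leaves the height of the barrier to this ring cleavage.

No structure was relaxed in a solvent: each number there rests on single points at the gas-phase geometries and is set against the gas phase; energies are electronic, at B3LYP-D3(BJ)/def2-SVP, the barrier counted from the minimum at the reactant end of the path; 0.5 kcal/mol or less counts as about the same.

The calculation finds for the ring cleavage a barrier of 28.2 kcal/mol in the gas phase.

C9 and C4 each carry two hydrogens in the reactant, and they keep them as the two methylene ends of the diene.

With the conductor-like model, acetonitrile lowers the barrier by 4.7 kcal/mol; toluene lowers it by 2.5 kcal/mol.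

With SMD, acetonitrile lowers the barrier by 3.3 kcal/mol; toluene lowers it by 1.3 kcal/mol.

For acetonitrile SMD leaves the barrier 1.4 kcal/mol above the conductor-like model's, the larger of the two gaps between the models.

By charge is meant the IAO charge.

The labelled atoms are the ring atoms as drawn, C1, O2, C4, C6, C7 and C9: at them C9-C1 and C4-O2 break, C9-C7, C6-C4 and O2-C1 rise to double bonds, and C7-C6 drops to a single bond.

Signs aside, the labelled atoms bear 0.31 e more charge at the transition state than at the reactant end of the path.

In every 100 steps computed alike whose labelled atoms bear over 0.10 e more charge, signs aside, at the transition state, acetonitrile in the conductor-like model lowers the barrier in 62, raises it in 17 and leaves it about the same in 21: this step belongs to the 62 with the lower barrier; in SMD acetonitrile lowers this step's barrier.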